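`CC(C)/[CH:3]=[S+:1]/[O-:2].O=C[CH:9]=[CH2:6]>>CC(C)[C@H:3]1[S:1][O:2][CH2:6][C@@H:9]1C=O`

`CC(C)/[CH:3]=[S+:1]/[O-:2].C[CH:9]=[CH2:6]>>CC(C)[C@H:3]1[S:1][O:2][CH2:6][C@@H:9]1C`

As drawn, from left to right, either reaction is a 1,3-dipolar cycloaddition of a sulfine (a thiocarbonyl oxide) to an alkene.

Both reactions start from the same sulfine, and both build the same kind of ring. The sulfine is a three-atom unit, C3, S1 and O2. C3 carries one hydrogen and an isopropyl group and is double-bonded to S1. S1 carries a formal positive charge, and O2, bonded to it, a formal negative charge. The partner is an alkene with a bare methylene end, C6, and a second alkene carbon, C9, which carries one hydrogen and the group that varies. In both members two bonds form: C3-C9 closes one side of the ring and O2-C6 the other. C3-S1 drops to a single bond, and C9-C6 drops to a single bond. The one change lies on C9. In the formyl member the alkene is propenal, with a formyl group on C9; in the methyl member it is propene, with a methyl group on C9. The group therefore sits directly on an atom that gains a new bond. The products are five-membered rings that run C3, S1, O2, C6, C9, with no formal charges left. The isopropyl group stays on C3 and the formyl or methyl group on C9, and both of these carbons are drawn as stereocentres.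

Both levels use one set of geometries, optimised at B3LYP-D3(BJ)/def2-SVP; which barrier is the lower is said only for gaps over 1.0 kcal/mol; every barrier below is an electronic energy in the gas phase; either member's barrier starts from the separated molecules.

At B3LYP/def2-SVP the barrier is 13.1 kcal/mol for the formyl member and 20.3 kcal/mol for the methyl member; the formyl member's is the lower by 7.2 kcal/mol.

The formyl member comes to a barrier of 4.2 kcal/mol at B3LYP-D3(BJ)/def2-SVP, the methyl member to one of 11.6 kcal/mol: the formyl member has the lower barrier, by 7.4 kcal/mol.

Set against B3LYP/def2-SVP, B3LYP-D3(BJ)/def2-SVP moves the formyl member's barrier by -8.9 kcal/mol and the methyl member's by -8.7 kcal/mol; the methyl member's barrier less the formyl member's makes a gap of +7.2 kcal/mol before the change and of +7.4 kcal/mol after, a move of 0.2 kcal/mol.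

Taking the counted pairs of the class together, 435 pairs of 354 reactions, by size, the median move is 10.2 kcal/mol for a barrier and 0.6 kcal/mol for a gap, and eight gaps of ten move by 1.1 kcal/mol or less; of the 280 pairs whose gap is called at B3LYP/def2-SVP, the order at B3LYP-D3(BJ)/def2-SVP is the same in 250, the reverse in none and too close to call in 30; this pair is among those counted.

For a further pair of this class, the gap at B3LYP/def2-SVP stands for the gap at B3LYP-D3(BJ)/def2-SVP, give or take 1.1 kcal/mol in eight cases of ten; a single barrier is another matter: its median move, 10.2 kcal/mol, is at least twice the gap's, 0.6 kcal/mol; the 1.1 kcal/mol comes from the spread of the gaps' moves and says nothing of the error of either level.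

This pair's own move of the gap, 0.2 kcal/mol, lies within the 1.1 kcal/mol that covers eight cases of ten; the pair's order holds: the formyl member has the lower barrier at B3LYP/def2-SVP and at B3LYP-D3(BJ)/def2-SVP.

How often such an estimate holds was counted on some computed cases of the class; for further cases it may hold less often.

A basis as small as def2-SVP describes oxidised sulfur poorly. Outside that comparison, on the same geometries, the more reliable ωB97M-V/def2-TZVP gives barriers of 16.1 kcal/mol for the formyl member and 22.5 kcal/mol for the methyl member.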